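`CO[C:1](=[CH2:7])[O:3][CH2:2]/[CH:5]=[CH:4]/[Si](C)(C)C`

How high is the barrier for this rearrangement, and how far does the number differ from one level of theory to another?

Let us start with the structure. C1 carries a methoxy group and is double-bonded to the methylene end C7. C1 also holds O3, and O3 is tied to the methylene carbon C2. C2 is attached to C5, and C5 is double-bonded to C4, which bears the trimethylsilyl group. Now write the step out: `CO[C:1](=[CH2:7])[O:3][CH2:2]/[CH:5]=[CH:4]/[Si](C)(C)C>>CO[C:1]([CH2:7][C@H:4]([Si](C)(C)C)[CH:5]=[CH2:2])=[O:3]`. Reading the two sides, C7-C4 forms and O3-C2 breaks. In the same step C1-O3 rises to a double bond, C7-C1 drops to a single bond, C2-C5 rises to a double bond and C5-C4 drops to a single bond. The methoxy group ends up on an ester group, and the trimethylsilyl group stays on C4, now joined to C7.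

As drawn, from left to right, this step is a Claisen-type [3,3]-sigmatropic rearrangement of an allyl vinyl or allyl aryl ether, sulfide or amine.

In the calculation, the saddle point has the reacting atoms in a ring of six atoms, in a chair. That saddle point and the minima on both sides were optimised at B3LYP-D3(BJ)/def2-SVP in the gas phase. Every other level you will meet is a single point on those geometries.

Three questions stay open. How high is the saddle point above the reactant? How much energy separates reactant and product? And how far do these numbers differ between levels?

Energies are given in electronic energy at B3LYP-D3(BJ)/def2-SVP in the gas phase and a barrier is counted from the reactant at its lowest located minimum, unless something else is named. For the saddle point, the calculation finds a barrier that comes to 19.4 kcal/mol in electronic energy above the reactant at its lowest located minimum at B3LYP-D3(BJ)/def2-SVP in the gas phase. Between the two ends of the path lies a reaction energy of -33.8 kcal/mol in electronic energy between the reactant and the product, each at its lowest located minimum at B3LYP-D3(BJ)/def2-SVP in the gas phase.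

Now keep those geometries and change the level. This single point gives a barrier that comes to 25.2 kcal/mol in electronic energy above the reactant at its lowest located minimum at M06-2X/6-31G(d)//B3LYP-D3(BJ)/def2-SVP in the gas phase. For the two ends of the path, it yields a reaction energy of -32.8 kcal/mol in electronic energy between the reactant and the product, each at its lowest located minimum at M06-2X/6-31G(d)//B3LYP-D3(BJ)/def2-SVP in the gas phase. Going from B3LYP-D3(BJ)/def2-SVP to M06-2X/6-31G(d)//B3LYP-D3(BJ)/def2-SVP, in electronic energy in the gas phase, raises the barrier, counted from the reactant at its lowest located minimum, by 5.8 kcal/mol.

One more single point on the same geometries comes next. Its result for the saddle point is a barrier that comes to 21.3 kcal/mol in electronic energy above the reactant at its lowest located minimum at PBE0-D3(BJ)/def2-TZVP//B3LYP-D3(BJ)/def2-SVP in the gas phase. Reactant and product come out with a reaction energy of -34.7 kcal/mol in electronic energy between the reactant and the product, each at its lowest located minimum at PBE0-D3(BJ)/def2-TZVP//B3LYP-D3(BJ)/def2-SVP in the gas phase. Going from B3LYP-D3(BJ)/def2-SVP to PBE0-D3(BJ)/def2-TZVP//B3LYP-D3(BJ)/def2-SVP, in electronic energy in the gas phase, raises the barrier, counted from the reactant at its lowest located minimum, by 1.9 kcal/mol.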